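Five atoms form the ring of reacting atoms at the saddle point of `C=CC[N:9]=[N+:5]=[N-:7].C/[CH:8]=[CH:6]/C=O>>C=CC[N:9]1[N:5]=[N:7][C@H:6](C=O)[C@H:8]1C`: N9, N5 and N7 from one molecule, C6 and C8 from the other.

The step drawn here, read from left to right, is a 1,3-dipolar cycloaddition of an azide to an alkene.

What does the azide bring? It is allyl azide, `C=CC[N:9]=[N+:5]=[N-:7]`, with a chain of three nitrogens. N9 carries the allyl group and is drawn with a double bond to N5. N5, the middle nitrogen, bears the formal positive charge. N7, at the end of the chain, bears the formal negative charge.

What does the alkene bring? It is crotonaldehyde, `C/[CH:8]=[CH:6]/C=O`, whose reacting double bond is C8-C6. C8 bears a methyl group and one hydrogen. C6 bears the aldehyde group and one hydrogen.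

Which bonds change? Two bonds form, N9-C8 and N7-C6. The nitrogen that carries the allyl group thereby joins the carbon that bears the methyl group, and the end nitrogen joins the carbon that bears the aldehyde group. N9-N5 drops to a single bond. C8-C6 drops to a single bond. N5-N7 is drawn as a double bond on both sides of the arrow.

What is new in the product? It is a triazoline, `C=CC[N:9]1[N:5]=[N:7][C@H:6](C=O)[C@H:8]1C`, with a five-membered ring of three nitrogens and two carbons. The drawn product carries no formal charges. N9 now bears three single bonds, one of them to the allyl group. C6 and C8 are each a stereocentre as drawn.

Which groups stand outside the change? The aldehyde group and the carbon-carbon double bond of the allyl group are drawn the same on both sides.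

Counted from the separated molecules; in this class two molecules meet at the saddle point; all at B3LYP-D3(BJ)/def2-SVP, geometries and harmonic frequencies too, as ideal gases at 298.15 K and 1 atm each.

The Gibbs free energy of activation is the electronic barrier plus the changes in zero-point energy and thermal enthalpy, plus the entropy term, which is minus the temperature times the change in entropy.

8.5 kcal/mol in electronic energy, 23.5 kcal/mol in free energy: a correction of +15.0 kcal/mol.

Two molecules become one unit at the saddle point, so free motion turns into vibration: the entropy term alone comes to +14.4 kcal/mol.

In the 470 reactions counted for this class the median correction is +13.9 kcal/mol, four in five from +12.9 kcal/mol to +15.1 kcal/mol; here it lies inside that range.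

For a further reaction of the class: its electronic barrier plus 13.9 kcal/mol, margin 1.2 kcal/mol: enough in at least four of five counted reactions.

This reaction's own sum, 22.4 kcal/mol, misses the computed 23.5 kcal/mol by 1.1 kcal/mol: inside the margin. With the geometries unchanged, a better level, ωB97M-V/def2-TZVP, gives this step an electronic barrier of 16.1 kcal/mol.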